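Notes to self on one cycloaddition, read off the drawings before any energy. The diene is `C=CC(=C)C`, with labels `C[C:2]([CH:6]=[CH2:7])=[CH2:3]`. C2 carries the methyl group and sits between the methylene end C3 and the vinyl carbon C6; C7 is the other methylene end. So one terminus, C3, has the methyl-bearing carbon as its neighbour, and the other, C7, has a plain vinyl carbon next to it. The partner is `O=C1C=CC(=O)N1`, with labels `O=C1NC(=O)[CH:8]=[CH:5]1`: a five-membered ring holding one nitrogen with its hydrogen, flanked by two carbonyl groups, and opposite the nitrogen the double bond C5-C8. Each of C5 and C8 has a carbonyl carbon as its direct neighbour, and the two ends of this alkene are alike as drawn.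

The whole step is `C[C:2]([CH:6]=[CH2:7])=[CH2:3].O=C1NC(=O)[CH:8]=[CH:5]1>>C[C:2]1=[CH:6][CH2:7][C@@H:5]2C(=O)NC(=O)[C@@H:8]2[CH2:3]1`. Two bonds form: C7-C5 is a new bond and C3-C8 is a new bond. Within the diene, C7-C6 drops to a single bond, C2-C3 drops to a single bond, and C6-C2 rises to a double bond. In the partner, C5-C8 drops to a single bond. The product `C[C:2]1=[CH:6][CH2:7][C@@H:5]2C(=O)NC(=O)[C@@H:8]2[CH2:3]1` has a new cyclohexene fused to the imide ring along C5-C8, with the methyl group still on C2, now an alkene carbon. At the saddle point the reacting atoms form a ring of six atoms, and the approach located is the exo one.

The structures behind every number below are one set: the saddle point and the minima on both sides were optimised at one level, and each other level is a single point on them. What is open: how high is the barrier at the geometry's own level? What does each other level give for the same saddle point? By how much is each one set apart from the first?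

The convention comes ahead of the energies: the level is B3LYP-D3(BJ)/def2-SVP in the gas phase and the energies are given in electronic energy, unless something else is named; a barrier is counted from the separated molecules.

For the climb from diene plus imide, on the geometries optimised at B3LYP-D3(BJ)/def2-SVP, the saddle point's and those of the minima on both sides, the barrier in electronic energy above the separated molecules in the gas phase comes to 8.8 kcal/mol at B3LYP-D3(BJ)/def2-SVP, 12.8 kcal/mol at M06-2X/6-311+G(d,p), 11.5 kcal/mol at M06-2X/6-31G(d), 14.6 kcal/mol at M06-2X/def2-TZVP and 16.2 kcal/mol at ωB97X-D/def2-TZVP.

Next the reaction energies, taken level by level. The optimisation level yields a reaction energy in electronic energy between the separate, relaxed molecules of the two sides at B3LYP-D3(BJ)/def2-SVP in the gas phase that comes to -48.7 kcal/mol. The next single point has a reaction energy in electronic energy between the separate, relaxed molecules of the two sides at M06-2X/6-31G(d)//B3LYP-D3(BJ)/def2-SVP in the gas phase that comes to -53.1 kcal/mol. Then comes a reaction energy in electronic energy between the separate, relaxed molecules of the two sides at M06-2X/6-311+G(d,p)//B3LYP-D3(BJ)/def2-SVP in the gas phase that comes to -49.2 kcal/mol. After it stands a reaction energy in electronic energy between the separate, relaxed molecules of the two sides at M06-2X/def2-TZVP//B3LYP-D3(BJ)/def2-SVP in the gas phase that comes to -46.8 kcal/mol. The remaining single point returns a reaction energy in electronic energy between the separate, relaxed molecules of the two sides at ωB97X-D/def2-TZVP//B3LYP-D3(BJ)/def2-SVP in the gas phase that comes to -49.1 kcal/mol.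

Now the shifts of the barrier, in that same order. Set against B3LYP-D3(BJ)/def2-SVP, M06-2X/6-31G(d)//B3LYP-D3(BJ)/def2-SVP raises the barrier, counted from the separated molecules, by 2.7 kcal/mol, both in electronic energy in the gas phase. Set against B3LYP-D3(BJ)/def2-SVP, M06-2X/6-311+G(d,p)//B3LYP-D3(BJ)/def2-SVP raises the barrier, counted from the separated molecules, by 3.9 kcal/mol, both in electronic energy in the gas phase. Set against B3LYP-D3(BJ)/def2-SVP, M06-2X/def2-TZVP//B3LYP-D3(BJ)/def2-SVP raises the barrier, counted from the separated molecules, by 5.8 kcal/mol, both in electronic energy in the gas phase. Set against B3LYP-D3(BJ)/def2-SVP, ωB97X-D/def2-TZVP//B3LYP-D3(BJ)/def2-SVP raises the barrier, counted from the separated molecules, by 7.4 kcal/mol, both in electronic energy in the gas phase.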